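What sits on and next to the reacting atoms can be read from the drawn step: `COc1ccc([C:9]2=[C:5](Cl)[CH2:2][C:8](=[O:6])[CH2:4]2)cc1>>COc1ccc([C:9]([C:5](Cl)=[CH2:2])=[CH2:4])cc1.[C-:8]#[O+:6]`. The step drawn here, read from left to right, is a cheletropic loss of carbon monoxide from a cyclic ketone to a diene.

Which groups surround the reacting atoms? C8 is the carbonyl carbon, double-bonded to O6, and its two ring neighbours are the methylene carbons C2 and C4. C2 is bonded to C5, which bears a chlorine atom. C4 is bonded to C9, which bears an aromatic ring carrying a methoxy group in the para position. C5 and C9 are joined by a double bond.

What is the molecule on the left? It is a cyclic ketone whose ring has five members, all of them carbon.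

What leaves that ring? C2-C8 breaks and C4-C8 breaks, and this releases C8 and O6 as carbon monoxide. In that product, C8 and O6 are joined by a triple bond, with a formal negative charge on C8 and a formal positive charge on O6.

What is the other product? It is an open-chain diene whose four chain carbons run C2, C5, C9, C4, with C2 and C4 as its methylene ends.

Which bonds are new on the product side? No pair of atoms is newly joined, since each bond there links atoms that are already bonded on the left. C2-C5 rises to a double bond, and C4-C9 rises to a double bond. C5-C9 drops to a single bond.

All energies are electronic energies in the gas phase; both levels are run on one set of geometries, from B3LYP-D3(BJ)/def2-SVP; each reaction energy is taken between the separate, relaxed molecules of the two sides. The reaction energy of this step is 33.0 kcal/mol at B3LYP-D3(BJ)/def2-SVP, 26.1 kcal/mol at ωB97M-V/def2-TZVP: the reaction energy shifts by -6.9 kcal/mol. In this class, with 454 steps counted, the median shift is -4.6 kcal/mol, with eight of ten between -6.5 kcal/mol and -3.4 kcal/mol; this step is among those counted and lies under that span. For a further step of this class, the estimate of the reaction energy at ωB97M-V/def2-TZVP is the value at B3LYP-D3(BJ)/def2-SVP less 4.6 kcal/mol, allowing 1.9 kcal/mol (how far that span reaches from its median); such a margin covers the move from one level to the other and says nothing of the error left at the second. On this step: 33.0 kcal/mol less 4.6 kcal/mol gives 28.4 kcal/mol; the value computed at ωB97M-V/def2-TZVP is 26.1 kcal/mol; the two values lie 2.3 kcal/mol apart, outside the margin.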